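Study notes on one step. The forecaster could see the structures of both sides, the bonds that change, the level, the medium and the question asked. It could see no number from the calculation, neither an energy nor a length.

The step as drawn: `[O:2]=[CH:1]c1ccsc1-c1ccccc1.[C@H]1(CCC[N:4]1[C:7]1=[CH:3]CCCC1)[C:11]([OH:8])=O>>c1sc(-c2ccccc2)c(c1)[C@@H:1]([OH:2])[C@@H:3]1CCCC/[C:7]1=[N+:4]1/CCC[C@H]1[C:11](=O)[O-:8]`

In kind, the step is an addition of a proline enamine to an aldehyde.

Reading the left side first. The substrate carries C1 as an aldehyde carbon on a thiophene ring, with a phenyl group on the neighbouring ring carbon. In the cyclohexanone proline enamine, N4 sits in the five-membered proline ring and is bonded to C7 of a six-membered ring, with a double bond between C7 and C3. The proline ring also carries the carboxylic acid, where C11 is bonded to O8 and O8 bears H8.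

On the right side, C1-C3 forms, O2-H8 forms and H8-O8 breaks. C7-C3 becomes a single bond, N4-C7 becomes a double bond and O2-C1 becomes single. The product is drawn with a positive charge on N4 and a negative charge on O8.

The forecaster pictured C3 attacking C1 with H8 moving from O8 to O2 in one concerted step. It reasoned that a free alkoxide could not develop in the gas phase because charge separation would be costly. The forecaster concluded that proton transfer should keep pace with the forming carbon-carbon bond. Conjugation with the thiophene ring should make the aldehyde somewhat less electrophilic and should raise the barrier slightly. The forecaster expected the attraction between the two large partners to offset much of the intrinsic barrier and to leave a positive net barrier. The new C1-C3 bond should be clearly longer than a normal single bond and should lie in the bonding range. H8-O8 should be stretched significantly and the proton should be shared.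

Now to the calculation.

The coordinates and energies were obtained with the neural network potential OrbMol v2.

Counting starts at the isolated molecules, in gas-phase electronic energy.

The step as a whole has a reaction energy that comes to -7.1 kcal/mol between the separated, relaxed molecules of both sides. For the climb itself, the calculation yields a barrier that comes to 6.9 kcal/mol. The blind forecast of 6.0 kcal/mol for the barrier proved 0.9 kcal/mol too low. The barrier rests on a single starting conformer.

Next, the bonds at the transition state. The bond orders are Wiberg's, by GFN2-xTB. The carbon framework shows C1-C3 with a bond order of 0.45 at the saddle point and C7-C3 with a bond order of 1.28. On the nitrogen side there is N4-C7 with a bond order of 1.40, and the aldehyde carbon-oxygen bond appears as O2-C1 with a bond order of 1.34. The proton's two bonds and the carboxyl bond come as O2-H8 with a bond order of 0.33, H8-O8 with a bond order of 0.50 and O8-C11 with a bond order of 1.30.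

Lengths next. The optimised saddle point shows a C1-C3 distance of 1.97 Å at the transition state. The forecast of 1.95 Å for C1-C3 came out 0.02 Å too short. For comparison, the same bond appears as C1-C3 measuring 1.60 Å at the product end of the path.

Now the proton. O8 carries it with H8-O8 measuring 0.98 Å in the path's first minimum. O2 receives it with an O2-H8 distance of 0.99 Å at the product end. H8-O8 in the transition structure, 1.13 Å, is shorter than O2-H8, 1.29 Å. The blind guess of 1.20 Å for H8-O8 in the transition state came out 0.07 Å too long. The potential mimics ωB97M-V with def2-TZVPD. The energy of the saddle point was lowered by three tenths of a kcal/mol, a shift fitted to DFT on like steps. The electronic energies hold no zero-point energy, while a hydrogen moves in this step.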